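In `BrC=[C:7]=[O:2].CC(C)[C:6](C)=[C:3]=O>>CC(C)[C@@:6]1(C)/[C:7](=C/Br)[O:2][C:3]1=O` you have to make C6-C7 and C3-O2. As drawn, from left to right, this step is a [2+2] cycloaddition of two ketenes to a 4-alkylidene beta-lactone (the diketene type).

What do you have to break? Nothing outright. C6-C3 drops to a single bond. C7-O2 drops to a single bond. Both of these are double bonds of a ketene, so take the two molecules in turn.

What is the molecule on the left? It is bromoketene, `BrC=[C:7]=[O:2]`. Its central carbon, C7, is doubly bonded to O2 on one side and to a carbon on the other, and that carbon carries the bromine and a hydrogen. And the second molecule? `CC(C)[C:6](C)=[C:3]=O` is a ketene too. Its central carbon is C3, doubly bonded to C6 and to an oxygen that bears no label. C6 is the end carbon, and it carries a methyl group and an isopropyl group.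

Where do the reacting atoms sit? From bromoketene they are C7 and O2, the carbon-oxygen pair. From the other ketene they are C6 and C3, the carbon-carbon pair. The remaining double bond of each ketene stays in place: the carbon-oxygen double bond on C3 and the carbon-carbon double bond on C7 both stand in the product.

What is new in `CC(C)[C@@:6]1(C)/[C:7](=C/Br)[O:2][C:3]1=O`? A four-membered ring of C6, C7, O2 and C3. C6 now bears four carbon neighbours, and it is a stereocentre as drawn. C7 bears the ring oxygen O2 and an exocyclic double bond to the carbon with the bromine. C3 is the lactone carbonyl carbon, now bonded to O2.

Both barriers are electronic energies in the gas phase, counted from the separated molecules, on geometries from B3LYP-D3(BJ)/def2-SVP. The barrier of this step: 18.1 kcal/mol at B3LYP/def2-SVP; 10.5 kcal/mol at B3LYP-D3(BJ)/def2-SVP; the move, -7.6 kcal/mol. Among the 266 steps of its class computed alike the median move is -6.1 kcal/mol; between -7.6 kcal/mol and -4.8 kcal/mol lie eight of ten: this step lies at the lower edge of that span. The barrier at B3LYP/def2-SVP with the class's median added came within 1.5 kcal/mol of the barrier at B3LYP-D3(BJ)/def2-SVP in eight of ten or more of these steps: allow for as much on a next step of the class. This step's own sum, 12.0 kcal/mol, misses its barrier at B3LYP-D3(BJ)/def2-SVP by 1.5 kcal/mol: within the allowance.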